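Reacting atoms in `[CH:7]#[N+:2][NH-:4].c1coc([CH:3]=[O:9])n1>>c1coc([C@@H:3]2[NH:4][N:2]=[CH:7][O:9]2)n1`, as drawn: C7 at one end of the nitrile imine carries one hydrogen, N4 at the other end carries one hydrogen, and C3 of the aldehyde carries one hydrogen plus an oxazole ring, bonded through the ring carbon that lies between the ring oxygen and the ring nitrogen. The step drawn here, read from left to right, is a 1,3-dipolar cycloaddition of a nitrile imine to a carbonyl group. The three-atom partner is a chain C7, N2, N4, with a triple bond between C7 and N2, a positive formal charge on N2 and a negative one on N4. The aldehyde brings its carbonyl group, C3 double-bonded to O9. Two bonds form: C7-O9 joins the carbon end of the chain to the carbonyl oxygen, and N4-C3 joins its nitrogen end to the carbonyl carbon. O9-C3 drops to a single bond. C7-N2 is triple on the left and double in the product, and the product carries no formal charges. At the saddle point the reacting atoms form a ring of five atoms. In the product C3 is a stereocentre, drawn with one configuration, holding O9, N4, a hydrogen and the oxazole ring. The zero of every barrier is the separated molecules; nothing was optimised in a solvent model: the gas-phase geometries are kept, and the energy in such a model is computed on them as they are; every barrier here is an electronic energy at B3LYP-D3(BJ)/def2-SVP. The barrier of this step is 3.5 kcal/mol in the gas phase, 4.5 kcal/mol in a conductor-like polarizable continuum model of toluene, a shift of +1.0 kcal/mol with the change of medium. Across the 54 steps counted in this class, a median shift of +1.6 kcal/mol is found, and a span of +1.0 kcal/mol to +2.1 kcal/mol for eight of ten; this step, itself counted, lies at the lower edge of that span. If a further step of this class is in question, the class's rule gives that step's barrier in the conductor-like model of toluene as the one in the gas phase plus 1.6 kcal/mol; the margin that goes with the estimate is 0.6 kcal/mol (so far does the span reach from its median); the margin tells how well the one medium's barrier can stand in for the other's, nothing on the continuum model's accuracy. On the present step 3.5 kcal/mol plus 1.6 kcal/mol comes out at 5.1 kcal/mol, while the conductor-like model of toluene gives 4.5 kcal/mol, and that leaves 0.6 kcal/mol, inside the margin; the barrier in the gas phase, left as it is, lies 1.0 kcal/mol from the value computed in the conductor-like model of toluene.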